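Bonds to account for in `CC(=O)[C:4]1([N+:1](=[O:6])[O-:8])CCCCC[CH2:2]1>>CC(=O)[C:4]1=[CH:2]CCCCC1.[N:1](=[O:6])[OH:8]`: H2-O8 forms, H2-C2 breaks and C4-N1 breaks. C4 is a carbon of the seven-membered ring and carries the acetyl group and the nitro group. C2 is its ring neighbour, a methylene carbon holding H2. O8 is the nitro oxygen drawn with the negative formal charge, bonded to N1, which carries the positive one. On the right side, C2-C4 rises to a double bond in the ring, and the ring keeps its seven atoms. The acetyl group stays on C4, while N1 leaves with O6 and O8, and O8 now holds the former H2 in `O=NO`. The step drawn here, read from left to right, is a five-centre loss of nitrous acid from a nitroalkane.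

The saddle point and the minima on both sides were optimised at B3LYP-D3(BJ)/def2-SVP in the gas phase, and every other level here is a single point on those structures. At the saddle point the shape is s-cis: the non-reacting carbonyl group on C4 has its oxygen on the same side of its bond to C4 as the forming double bond C2-C4. Open questions for later me: how high is the barrier at the level of the optimisation? What does each other level give for this saddle point? What reaction energy goes with each level? And how far does each level stand from the optimisation's own?

For these notes, energies are given in electronic energy at B3LYP-D3(BJ)/def2-SVP in the gas phase and a barrier is counted from the reactant at its lowest located minimum, unless something else is named. The climb from `CC(=O)C1([N+](=O)[O-])CCCCCC1` comes out as a barrier of 38.5 kcal/mol at B3LYP-D3(BJ)/def2-SVP in the gas phase, in electronic energy, above the reactant at its lowest located minimum. The first single point on those structures gives a barrier of 38.0 kcal/mol at B3LYP/def2-SVP//B3LYP-D3(BJ)/def2-SVP in the gas phase, in electronic energy, above the reactant at its lowest located minimum. Next comes a barrier of 42.0 kcal/mol at PBE0-D3(BJ)/def2-SVP//B3LYP-D3(BJ)/def2-SVP in the gas phase, in electronic energy, above the reactant at its lowest located minimum. The calculation continues with a barrier of 44.5 kcal/mol at M06-2X/def2-TZVP//B3LYP-D3(BJ)/def2-SVP in the gas phase, in electronic energy, above the reactant at its lowest located minimum. The fourth single point has a barrier of 42.6 kcal/mol at ωB97X-D/6-311+G(d,p)//B3LYP-D3(BJ)/def2-SVP in the gas phase, in electronic energy, above the reactant at its lowest located minimum. The list closes with a barrier of 42.6 kcal/mol at ωB97X-D/def2-TZVP//B3LYP-D3(BJ)/def2-SVP in the gas phase, in electronic energy, above the reactant at its lowest located minimum.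

Now the reaction energy, in the same order of levels. The optimisation's own level gives a 19.7 kcal/mol reaction energy at B3LYP-D3(BJ)/def2-SVP in the gas phase, in electronic energy, between the separate, relaxed molecules of the two sides. The first single point has a 13.0 kcal/mol reaction energy at B3LYP/def2-SVP//B3LYP-D3(BJ)/def2-SVP in the gas phase, in electronic energy, between the separate, relaxed molecules of the two sides. Next comes a 24.9 kcal/mol reaction energy at PBE0-D3(BJ)/def2-SVP//B3LYP-D3(BJ)/def2-SVP in the gas phase, in electronic energy, between the separate, relaxed molecules of the two sides. The calculation continues with a 15.1 kcal/mol reaction energy at M06-2X/def2-TZVP//B3LYP-D3(BJ)/def2-SVP in the gas phase, in electronic energy, between the separate, relaxed molecules of the two sides. The fourth single point has a 17.6 kcal/mol reaction energy at ωB97X-D/6-311+G(d,p)//B3LYP-D3(BJ)/def2-SVP in the gas phase, in electronic energy, between the separate, relaxed molecules of the two sides. The list closes with a 15.8 kcal/mol reaction energy at ωB97X-D/def2-TZVP//B3LYP-D3(BJ)/def2-SVP in the gas phase, in electronic energy, between the separate, relaxed molecules of the two sides.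

Back to the barrier, each level now set against the optimisation's own, again in that order. The dispersion term comes up at the start: at B3LYP-D3(BJ)/def2-SVP, in electronic energy, the D3(BJ) dispersion term moves the barrier, counted from the reactant at its lowest located minimum, by 0.5 kcal/mol: the two values count as about the same. Then, going from B3LYP-D3(BJ)/def2-SVP to PBE0-D3(BJ)/def2-SVP//B3LYP-D3(BJ)/def2-SVP, in electronic energy in the gas phase, raises the barrier, counted from the reactant at its lowest located minimum, by 3.5 kcal/mol. Next, going from B3LYP-D3(BJ)/def2-SVP to M06-2X/def2-TZVP//B3LYP-D3(BJ)/def2-SVP, in electronic energy in the gas phase, raises the barrier, counted from the reactant at its lowest located minimum, by 6.0 kcal/mol. Of the remaining two, going from B3LYP-D3(BJ)/def2-SVP to ωB97X-D/6-311+G(d,p)//B3LYP-D3(BJ)/def2-SVP, in electronic energy in the gas phase, raises the barrier, counted from the reactant at its lowest located minimum, by 4.1 kcal/mol. And going from B3LYP-D3(BJ)/def2-SVP to ωB97X-D/def2-TZVP//B3LYP-D3(BJ)/def2-SVP, in electronic energy in the gas phase, raises the barrier, counted from the reactant at its lowest located minimum, by 4.1 kcal/mol.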